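Here is the problem as it is set. Take the rearrangement `[H]/[N:4]=[C:8](N)/[N:7]=[C:1](/C)[CH2:2]C>>C[C-:1]=[N+:7]=[C:8](N)[NH:4][CH2:2]C`, in which one molecule gives one molecule. How high is the barrier, and what is the reaction energy? The convention for the answer is this: the level is B3LYP-D3/TZVP in the gas phase and the energies are given in electronic energy, unless something else is named; a barrier is counted from the reactant as the data set optimised it on its own. The energies are the RGD1 data set's own, at B3LYP-D3/TZVP; the set assigned the saddle point to this reaction with a trained classifier and reports no path followed from it at a DFT level; bond orders and charges are ours, at B3LYP-D3(BJ)/def2-SVP on the data set's geometries.

Begin with the drawing, as you always do. What is bonded to what in the reactant? C1 is an imine carbon that carries a methyl group and an ethyl group, and C2 is the methylene carbon of that ethyl group. C1 is double-bonded to N7, N7 is bonded to C8, and C8 carries an amino group and the imine nitrogen N4. Now look at the product. The ethyl group sits on N4, C1 is drawn with a negative formal charge, and N7 is drawn with a positive one between two double bonds. So you can list the changes: C2-N4 forms and C2-C1 breaks. Which atoms take part? C2, C1, N7, C8 and N4, a ring of five atoms at the saddle point.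

How costly would you take such a shift to be? The forecaster reasoned that a saturated carbon has no lone pair to bridge with and could bond only weakly to two centres at once. It reasoned that a carbon-carbon single bond has to be given up while charges are separated in the product, and that the saddle point should lie above that product. It expected a very high barrier on these grounds.

For this case the calculation gives a barrier of 92.7 kcal/mol in electronic energy at B3LYP-D3/TZVP in the gas phase (above the reactant as the data set optimised it on its own). On the height of the climb, the blind forecast of 68.0 kcal/mol for the barrier in electronic energy at B3LYP-D3/TZVP in the gas phase (above the reactant as the data set optimised it on its own) came out 24.7 kcal/mol too low. The two sides of the reaction are separated by a reaction energy of 47.4 kcal/mol in electronic energy at B3LYP-D3/TZVP in the gas phase (between the molecules of the two sides, each as the data set optimised it on its own). For the way back you then have a reverse barrier of 45.3 kcal/mol in electronic energy at B3LYP-D3/TZVP in the gas phase (above the product as the data set optimised it on its own).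

What does the saddle point look like? The forecaster expected both partial bonds to be stretched beyond normal single bonds. It guessed that the breaking bond would be somewhat the longer of the two. The geometry shows 2.05 Å for C2-N4 and 2.46 Å for C2-C1 at the transition state. For the new bond, the forecast of 2.15 Å for C2-N4 came out 0.10 Å too long, which counts as a hit. For the old one, the forecast of 2.25 Å for C2-C1 came out 0.21 Å too short.

How much bonding does C2 keep in this picture? One word on terms before you read on: by bond order is meant the Wiberg bond order in the IAO basis, by charge the IAO charge, at B3LYP-D3(BJ)/def2-SVP on the data set's geometries. The analysis finds a bond order of 0.44 for C2-N4 at the transition state and a bond order of 0.38 for C2-C1. On how far each has come: C2-N4 stands at 44% of its change in bond order, and C2-C1 stands at 61% of its change in bond order. On average, the two forming and breaking bonds have made 53% of their change in bond order on average, and this is a central transition state.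

What about the backbone that holds the ring together? There you find a bond order of 1.51 for C8-N4 at the transition state and a bond order of 1.18 for C8-N7. And where does the charge sit on the three atoms of the shift? The analysis puts a charge of -0.04 e on C1, a charge of -0.16 e on C2 and a charge of -0.43 e on N4.

In short: a barrier of 92.7 kcal/mol in electronic energy at B3LYP-D3/TZVP in the gas phase (above the reactant as the data set optimised it on its own); a reaction energy of 47.4 kcal/mol in electronic energy at B3LYP-D3/TZVP in the gas phase (between the molecules of the two sides, each as the data set optimised it on its own).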